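`C[N:4]1[C:1](=O)[CH2:5][C@@H:2]1c1cccc(C#N)c1`

Reading the drawing for my own later use: a meta-cyanophenyl ring and one hydrogen sit on C2, a methyl group sits on N4, a carbonyl oxygen sits on C1, and C5 is a methylene carbon, all in `C[N:4]1[C:1](=O)[CH2:5][C@@H:2]1c1cccc(C#N)c1>>C[N:4]=[C:1]=O.N#Cc1cccc([CH:2]=[CH2:5])c1`. The step drawn here, read from left to right, is a [2+2] cycloreversion of a beta-lactam to an alkene and an isocyanate. The left side is one molecule, the lactam `C[N:4]1[C:1](=O)[CH2:5][C@@H:2]1c1cccc(C#N)c1`, with a four-membered ring made up of N4, C1, C5 and C2. C2 is its one stereocentre, drawn with a defined configuration. The right side has two molecules. One is methyl isocyanate, `C[N:4]=[C:1]=O`. The other is a styrene, `N#Cc1cccc([CH:2]=[CH2:5])c1`, with the cyano group meta to the vinyl group made up of C2 and C5. Two ring bonds break: C1-C5, between the carbonyl carbon and the methylene carbon, and C2-N4, between the carbon bearing the aryl ring and the nitrogen. These two bonds share no atom. No pair of atoms is newly bonded on the product side. C2-C5 rises to a double bond. N4-C1 rises to a double bond as well, and C1 then carries two double bonds, one to N4 and one to its oxygen. On the product side C2 is an alkene carbon with one hydrogen, and the stereocentre is gone. The class is one in which one molecule becomes two; both reaction energies are differences between the separate, relaxed molecules of the two sides, product side less reactant side; a single level serves throughout, B3LYP-D3(BJ)/def2-SVP in the gas phase, for geometries and harmonic frequencies too; free energies are for ideal gases at 298.15 K, each species at 1 atm. In electronic energy the reaction energy is 17.5 kcal/mol, in free energy 0.3 kcal/mol: this step's correction comes to -17.2 kcal/mol. The entropy term alone comes to -14.7 kcal/mol: two molecules move and turn freely where one did, and what was vibration is now free motion; zero-point energy and thermal enthalpy make up the other -2.5 kcal/mol of the correction. For the 8,144 computed steps of whatever class in which one molecule becomes two, the largest with 24 non-hydrogen atoms, the corrections centre on a median of -15.1 kcal/mol, with four in five between -17.1 kcal/mol and -13.3 kcal/mol; so a step of no known class is estimated by its electronic reaction energy less 15.1 kcal/mol, with 2.0 kcal/mol as the margin. That margin comes from the steps counted, most of which lose a small molecule, and does not hold for every class: many steps that split a molecule take off about 18 kcal/mol. Narrowed to this class (46 counted steps) the median correction is -16.8 kcal/mol and four in five fall between -17.9 kcal/mol and -16.2 kcal/mol; this step lies inside that range. The class's rule gives a further step's reaction energy in free energy as its electronic reaction energy less 16.8 kcal/mol, give or take 1.1 kcal/mol (how far that range reaches from its median); what the margin covers is the correction's spread, not the error of a reaction energy. For this step the coarser estimate is 2.4 kcal/mol, the computed value 0.3 kcal/mol: 2.1 kcal/mol away, outside the coarser rule's margin of 2.0 kcal/mol. By the class's median, 17.5 kcal/mol less 16.8 kcal/mol, the estimate for this step is 0.7 kcal/mol: a gap of 0.4 kcal/mol to the computed 0.3 kcal/mol, inside the class's margin of 1.1 kcal/mol; on this step the class's rule is the closer of the two.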